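Two molecules stand on the left of `[N-:6]=[N+:5]=[O:7].C=CC(=O)OC[CH:9]=[CH2:1]>>C=CC(=O)OC[C@@H:9]1[N:6]=[N:5][O:7][CH2:1]1`. In `[N-:6]=[N+:5]=[O:7]` three atoms are linked in a chain: N5 carries the positive formal charge and is bonded to both ends, N6 carries the negative formal charge, and O7 has no formal charge and no substituent. In `C=CC(=O)OC[CH:9]=[CH2:1]` the labelled double bond joins C9 to C1. C1 is a methylene end with only hydrogens on it. C9 carries one hydrogen and a methylene group, and that methylene group leads through an oxygen to the ester group. The ester carbonyl carries a second carbon-carbon double bond, which has no labels and stands as drawn on the right as well.

The step drawn here, read from left to right, is a 1,3-dipolar cycloaddition of nitrous oxide to an alkene.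

On the right of the arrow, `C=CC(=O)OC[C@@H:9]1[N:6]=[N:5][O:7][CH2:1]1` holds a ring of five atoms. Two bonds form, O7-C1 and N6-C9: the oxygen goes to the methylene end and the terminal nitrogen to the carbon that bears the side chain with the ester. In the ring, C1 is bonded to O7 and C9, and N5 sits between N6 and O7. As drawn, C1-C9 drops to a single bond, and O7-N5 drops to a single bond. N6-N5 is drawn double on both sides. The formal charges on N5 and N6 are gone on the right.

Left open by the drawing are where the transition state lies, how high it stands and how far the new bonds have come there. What follows is electronic energy at B3LYP-D3(BJ)/def2-SVP in the gas phase, with each barrier counted from the complex of the two partners, wherever nothing else is named. Bond orders are Wiberg bond orders in the IAO basis. The distances to look at are O7-C1 and N6-C9. At 5% of the stretch of the path in which the bonds change, the electronic energy at B3LYP-D3(BJ)/def2-SVP in the gas phase is 13.3 kcal/mol above the complex of the two partners, with O7-C1 at 2.44 Å (bond order 0.06), N6-C9 at 2.45 Å (0.06).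

Where on the path does the transition state lie? The transition state lies at 47% of the stretch of the path in which the bonds change. At that saddle point the reacting atoms form a ring of five atoms.

How high does the transition state stand? The calculation finds a barrier that comes to 25.1 kcal/mol above the complex of the two partners, in electronic energy at B3LYP-D3(BJ)/def2-SVP in the gas phase. Beside it stands a barrier that comes to 29.6 kcal/mol above the complex of the two partners, in electronic energy at ωB97M-V/def2-TZVP//B3LYP-D3(BJ)/def2-SVP in the gas phase.

How far have O7-C1 and N6-C9 come at the transition state, taken as a pair? The two forming bonds have made 41% of their change in bond order at the transition state, on average: by that measure (under 40% early, over 60% late) it is central; where it lies on the way, in per cent of the stretch, is another measure. Along the path the bonds change in one stage.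

Past the saddle point, the atoms to look at are again O7, C1, N6 and C9. At 74% of the stretch of the path in which the bonds change, the electronic energy at B3LYP-D3(BJ)/def2-SVP in the gas phase is 16.6 kcal/mol above the complex of the two partners, with O7-C1 at 1.81 Å (bond order 0.66), N6-C9 at 1.78 Å (0.74). The point at 74% of that stretch is not the path's end: its energy stands 22.0 kcal/mol above the minimum at the product end of the path. The step has a reaction energy that comes to -5.4 kcal/mol between the minima at the two ends of the path, in electronic energy at B3LYP-D3(BJ)/def2-SVP in the gas phase.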